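Start with `C[CH:3]=[CH2:8].C=[C:11](C)[CH:12]=O>>C=[C:11](C)[C@@H:3](C)[CH2:8][CH:12]=O`, the first reaction. I read a scheme the way I read a bottle label, atom by atom. C3 is the inner alkene carbon of propene, `[CH2:8]=[CH:3]C`, and it bears the methyl group and one hydrogen. C8 is the outer alkene carbon of propene, a methylene end with two hydrogens. The other molecule, `C=[C:11](C)[CH:12]=O`, is methacrolein, an aldehyde with an alkene right next to the carbonyl group. C11 is its substituted alkene carbon: it bears a methyl group, a methylene end through a double bond, and the aldehyde carbon. C12 is that aldehyde carbon, with its oxygen and one hydrogen. The product, `C=[C:11](C)[C@@H:3](C)[CH2:8][CH:12]=O`, shows what has to change. C11-C12 breaks, and the aldehyde carbon comes away from the alkene carbon that carried it. C11-C3 forms. C12-C8 forms. C3-C8 drops to a single bond. Read along the new chain, the two propene carbons now stand between C11 and C12, and the aldehyde group sits on the methylene carbon C8. The alkene at C11 stays, with its methyl group, and it now lies two carbons away from the aldehyde carbon it was joined to at the start. C3 has become a stereocentre, with a hydrogen, a methyl group, C8 and C11 around it. Every hydrogen in this drawing stays on the carbon that carried it. The four carbons C3, C8, C11 and C12 form a ring of four atoms at the transition state.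

Next comes `O=[CH:5]O.N/[N:6]=[CH:1]\O>>N[NH:6][CH:1](O)[C:5](=O)O`, the second reaction. Here the labels sit on carbon and nitrogen. C5 is the carbon of formic acid, `O=[CH:5]O`, and it bears a carbonyl oxygen, a hydroxy group and H5. H5 is the hydrogen on that carbon, the one hydrogen of formic acid that is attached to carbon. C1 is the carbon of the carbon-nitrogen double bond in `N/[N:6]=[CH:1]\O`, and it bears a hydroxy group and one hydrogen. N6 is the nitrogen at the other end of that double bond, and it also carries an amino group through a nitrogen-nitrogen single bond. The product is `N[NH:6][CH:1](O)[C:5](=O)O`. C5-H5 breaks. C1-C5 forms. N6-H5 forms. C1-N6 drops to a single bond. Read along the product, C1 now carries a carboxylic acid group, made up of C5 and its two oxygens, and keeps its own hydroxy group. N6 now bears the former H5 beside the amino group. The atoms C1, N6, H5 and C5 form a ring of four atoms at the transition state.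

Set next to each other, the two drawings share an outline. In each, a double bond takes up the two ends of a single bond that breaks, one end going to each atom of the double bond. In each, two bonds form, one breaks, and a double bond drops to a single bond. Each drawing gains a new carbon-carbon bond, and in each a carbonyl group comes through untouched. The differences are easy to see as well. The bond that breaks in the first reaction joins two carbons; the bond that breaks in the second reaction joins carbon and hydrogen. The reacting atoms of the first reaction are all carbon, while the second reaction brings in nitrogen and hydrogen among them. The first reaction has its hydrogens all on carbon: on methyl groups, on alkene carbons and on the aldehyde carbon. The second reaction has them on carbon, on oxygen and on nitrogen. Side by side, in the second reaction a hydrogen is among the atoms whose bonds form or break, in the first reaction none is; both start from two molecules and end as one; the two are paired because their electronic barriers lie within 5.0 kcal/mol, their heavy atoms within three, they share no molecule and are not of one class.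

Every atom of the starting materials stands in the product in each drawing. All barriers here stand at ωB97M-V/def2-TZVP on geometries from B3LYP-D3(BJ)/def2-SVP in the gas phase; each barrier is counted from the separated molecules. A frequency calculation at B3LYP-D3(BJ)/def2-SVP gives the zero-point and thermal terms; the temperature is 298.15 K. For the first reaction, in kcal/mol: 66.1 in electronic energy, 67.0 with zero-point energy, 66.0 as an enthalpy, 79.7 as a free energy (harmonic, 1 atm), 78.0 as a free energy (low modes after Grimme, 1 M). The second reaction's barrier in kcal/mol: electronic energy 65.2; with zero-point energy 64.1; enthalpy 62.9; free energy (harmonic, 1 atm) 76.7; free energy (low modes after Grimme, 1 M) 75.0. From 1 atm to 1 M both free-energy barriers fall by 1.9 kcal/mol at 298.15 K (RT ln 24.46): in each reaction two molecules become one saddle point. Apart from the standard state, the last step moves the first reaction's barrier by about +0.2 and the second's by about +0.1 kcal/mol: the low modes' treatment after Grimme.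

The two barriers, within 1.0 kcal/mol of each other in electronic energy, lie 3.0 kcal/mol apart in free energy (low modes after Grimme, 1 M), the first reaction's the higher. Zero-point energy changes the first reaction's barrier less the second's by +2.0, the step to enthalpy by +0.2, the step to free energy by -0.1 and the last step by 0.0 kcal/mol: +2.1 kcal/mol in all, from +0.9 kcal/mol in electronic energy to +3.0 kcal/mol in free energy (low modes after Grimme, 1 M); a plus raises the first reaction's barrier against the second's. The largest of the four parts is that of zero-point energy; in 57 of every 100 pairs of this kind (a hydrogen at the changing bonds in one reaction alone; both from two molecules to one) chosen as this one is, computed alike, in which one step leads at all, the same step leads. Zero-point energy shifts the second reaction's barrier by -1.1 and the first reaction's by +0.9 kcal/mol; the lower of the two steps is the second reaction's.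

The bond C5-H5 sits at the formyl end of formic acid, where H5 is attached to the carbon that also bears the carbonyl oxygen and the hydroxy group. The drawings show twelve bonds to hydrogen at the start of the first reaction and six at the start of the second. The first reaction has twelve modes above 2,500 cm-1 in the two separate molecules and twelve at the saddle point; the second has six and five; in both the first count equals the number of bonds to hydrogen atoms; in the second reaction one bond to hydrogen breaks, C5-H5, and one such mode is missing at the saddle point; in the first reaction none breaks and none is missing. The modes above 2,500 cm-1 move the first reaction's barrier by 0.0 and the second's by -5.3 kcal/mol: the second reaction's part is the lower; all other modes together move the first's by +0.9 and the second's by +4.2 kcal/mol. The zero-point step is the lower where a hydrogen is among the atoms whose bonds form or break, as in 67 of 100 pairs of this kind; here every pair of the kind is counted, whichever step leads, and only the two zero-point steps are compared. The modes above 2,500 cm-1 are the stretches of the bonds to hydrogen; in the second reaction the hydrogen whose bond breaks has no such stretch at the saddle point, and that stretch's zero-point energy comes off the barrier; of the gap of 5.3 kcal/mol that the modes above 2,500 cm-1 put between the two zero-point steps, all other modes together close 3.3 kcal/mol again.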